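Question: for the exchange `C[CH:5]=O.C[CH:1](C)[CH:9]=O>>C[C:5](=O)[CH:1](C)C.O=[CH2:9]`, what would a reader of the bare structures forecast for the barrier, for the two carbon-carbon distances at the saddle point and for the position of the transition state, and what does the calculation say to each item?

The forecaster could see the two reactants, `C[CH:5]=O` and `C[CH:1](C)[CH:9]=O`, the two products, `C[C:5](=O)[CH:1](C)C` and `O=[CH2:9]`, and the list of four bonds that change. It could see no energy, no length and no bond order. As drawn, C5 carries the aldehyde hydrogen H5 in the one reactant, and C1, which bears two methyl groups, is bonded to the formyl carbon C9 in the other. Between the reactant side and the product side C9-H5 forms and C1-C5 forms, while C5-H5 breaks and C1-C9 breaks. The four reacting atoms make a ring of four at the transition state.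

On the barrier, the forecaster reasoned that two closed-shell molecules have to stretch two strong sigma bonds within a four-membered ring, with no catalyst and no radical or ionic intermediate to help. It expected such an arrangement to be electronically unfavourable and the barrier to be very high. The forecaster thought that some features would soften this: both carbonyl carbons could take on acyl-like character, the light H5 should bridge two centres easily, and a secondary C1 should tolerate partial radical or cationic character. Against that, the forecaster judged that a saturated carbon with five-coordinate character would be costly.

On the position, the forecaster argued that the ketone product should be stabilised whereas the small aldehyde product should be the least stabilised of carbonyl compounds. It therefore expected the two sides to be close in energy and the transition state to be neither reactant-like nor product-like.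

On the distances, the forecaster pictured C1 as loosely bound between the two acyl centres while H5 bridges C5 and C9. Both carbon-carbon distances should then exceed a normal single bond, and the forming one was expected to be slightly the longer of the two. The forecaster inferred a central transition state from two distances that would be almost equal.

Bond orders (Wiberg, IAO basis) and IAO charges are ours, at B3LYP-D3(BJ)/def2-SVP on the geometries of the RGD1 data set. The saddle point and the energies are that set's own: electronic energies at B3LYP-D3/TZVP in the gas phase, each side as the set optimised it, each molecule on its own. The set assigned the saddle point to this reaction with a trained classifier, and it reports no path followed from it at a DFT level.

The geometry of the four-membered ring comes before the energies. For the breaking carbon-carbon bond the optimised saddle point has C1-C9 measuring 2.09 Å at the transition state. On this distance, the forecast of 2.10 Å for C1-C9 came out 0.01 Å too long, which counts as a hit. The forming carbon-carbon bond appears with C1-C5 measuring 2.18 Å, and here the forecast of 2.20 Å for C1-C5 came out 0.02 Å too long, which counts as a hit. The bridging hydrogen is found with C9-H5 measuring 1.23 Å and C5-H5 measuring 1.41 Å.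

The bond orders say how much of each change is present in that one picture. For the two bonds to C1, C1-C9 has made 58% of its change in bond order, and C1-C5 has made 31% of its change in bond order. For the two bonds to H5, C9-H5 has made 59% of its change in bond order, and C5-H5 has made 65% of its change in bond order. Set against each of the other three, the new carbon-carbon bond stands as follows: at the transition state, C9-H5 is further along than C1-C5, at the transition state, C1-C5 is less advanced than C5-H5, and at the transition state, C1-C5 is less advanced than C1-C9. The spread among the four is expressed by a synchronicity of 0.86 at the transition state. On average the four forming and breaking bonds stand at 53% of their change in bond order at the transition state. As to where the saddle point lies between the two sides, the blind forecast that the transition state would be central holds: the transition state is central.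

The energies remain. Comparing the two sides, the calculation finds a reaction energy that comes to 2.8 kcal/mol. The back reaction meets a 71.0 kcal/mol reverse barrier above the separate products. In the forward direction the computed saddle point gives a 73.9 kcal/mol barrier above the separate reactants. The blind forecast of 88.0 kcal/mol for the barrier came out 14.1 kcal/mol too high.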